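What comes apart in this four-membered ring, and which atoms end up in which molecule?

Take the reaction as drawn: `O=[C:6]1[O:1][CH2:9][C@H:8]1c1ccncc1>>O=[C:6]=[O:1].c1cc([CH:8]=[CH2:9])ccn1`. The step drawn here, read from left to right, is a loss of carbon dioxide from a beta-lactone ([2+2] cycloreversion to an alkene).

Begin with the groups on the four ring atoms of the lactone. C6 is the carbonyl carbon: it carries a doubly bonded oxygen outside the ring and is joined to the ring oxygen O1 and to C8. O1 links C6 to C9. C9 is a methylene carbon with two hydrogens, bonded to O1 on one side and to C8 on the other. C8 bears one hydrogen and a pyridine ring, a six-membered ring of five carbons and one nitrogen, attached through the carbon opposite that nitrogen. C8 is also the one stereocentre drawn in the molecule. The lactone ring runs C6, O1, C9, C8 and back to C6, four atoms in all. No atom in the drawing carries a formal charge.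

Now read across the arrow. Two ring bonds, opposite each other in the ring, are lost: C8-C6 breaks and C9-O1 breaks. No connection arises between atoms that were unbonded in the lactone. The ring is gone, and two molecules stand on the right. O1-C6 rises to a double bond, and C6 now bears two doubly bonded oxygens in carbon dioxide, `O=C=O`. C8-C9 rises to a double bond in `[CH2:9]=[CH:8]c1ccncc1`, where C9 is a terminal methylene and C8 carries its hydrogen and the pyridine ring, with the stereocentre gone. The pyridine ring is drawn alike on both sides.

In this class one molecule passes through the saddle point; level, geometries and harmonic frequencies: B3LYP-D3(BJ)/def2-SVP, gas phase; both barriers count from the reactant at its lowest located minimum. The energy that vibrations keep at absolute zero, the zero-point energy, differs between starting point and saddle point: that difference is added. The barrier goes from 37.9 kcal/mol in electronic energy to 35.1 kcal/mol with zero-point energy: by -2.8 kcal/mol. 170 reactions of the class are counted: their median correction is -2.4 kcal/mol, and four of five run from -2.8 kcal/mol to -2.0 kcal/mol. For a further reaction of the class: its electronic barrier less 2.4 kcal/mol, margin 0.4 kcal/mol: enough in at least four of five counted reactions. Here: 37.9 kcal/mol less 2.4 kcal/mol leaves 35.5 kcal/mol, against 35.1 kcal/mol computed: 0.4 kcal/mol apart, inside the margin.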